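The 4-bromophenyl member: `Cl[B:1](Cl)[CH2:3]/[CH:4]=[CH:8]/c1ccc(Br)cc1>>Cl[B:1](Cl)[C@@H:8](c1ccc(Br)cc1)[CH:4]=[CH2:3]`. The cyanomethyl member: `N#CC/[CH:8]=[CH:4]/[CH2:3][B:1](Cl)Cl>>N#CC[C@H:8]([CH:4]=[CH2:3])[B:1](Cl)Cl`. Read from left to right, both reactions drawn here are of one class: each is a 1,3-borotropic shift of an allylboron compound.

What stays the same in both reactions is the reacting core: a chain of three carbon atoms, C3, C4 and C8, with a double bond between C4 and C8, and a boron atom, B1, attached at the methylene end C3. B1 bears two chlorine atoms, and these stay on it from reactant to product. In the 4-bromophenyl member and the cyanomethyl member alike, the new bond B1-C8 forms and B1-C3 breaks. Within the chain, C3-C4 rises to a double bond and C4-C8 drops to a single bond. One group is changed, and it stands on C8, the atom that receives the boron. In the 4-bromophenyl member, C8 carries a benzene ring with a bromine atom at the para position. In the cyanomethyl member, C8 carries a methylene group that ends in a cyano group. The changed group is bonded directly to this reacting atom, and its own bonds are the same on both sides of each reaction. In each product, C8 holds B1, one hydrogen atom, the changed group and C4, while C4 and C3 form a terminal vinyl group.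

Which barrier is the lower is said only for gaps over 1.0 kcal/mol; the zero of both barriers is the reactant at its lowest located minimum; the barriers are given at B3LYP-D3(BJ)/def2-SVP, in the gas phase, all of them; one set of geometries, from B3LYP-D3(BJ)/def2-SVP, serves both kinds of energy, and the harmonic frequencies come from there too; for the free energies every molecule counts as an ideal gas at 1 atm and 298.15 K. In electronic energy the barrier is 26.1 kcal/mol for the 4-bromophenyl member and 24.7 kcal/mol for the cyanomethyl member; the gap is 1.4 kcal/mol, and the lower barrier is the cyanomethyl member's. In free energy, the 4-bromophenyl member has a barrier of 28.4 kcal/mol and the cyanomethyl member one of 26.9 kcal/mol, a gap of 1.5 kcal/mol with the cyanomethyl member as the lower. From electronic energy to free energy the 4-bromophenyl member's barrier moves by +2.3 kcal/mol and the cyanomethyl member's by +2.2 kcal/mol; taken as the cyanomethyl member's barrier less the 4-bromophenyl member's, the gap is -1.4 kcal/mol in electronic energy and -1.5 kcal/mol in free energy, a move of 0.1 kcal/mol. With 130 pairs of 95 reactions of this class counted, the sizes of the moves have these medians: 2.2 kcal/mol for a barrier, 0.5 kcal/mol for a gap; for eight of ten gaps the move is 0.9 kcal/mol or less; 88 of the pairs have a gap that is called in electronic energy: in free energy the order is kept in 82 of these, turned round in none and too close to call in 6; the count takes in this pair too. As for a further pair of this class, the gap in electronic energy carries over to free energy as it is, within 0.9 kcal/mol in eight cases of ten; a barrier by itself moves by 2.2 kcal/mol in the median, at least twice as far as a gap (0.5 kcal/mol); these numbers are on the change of the kind of energy alone, not on how true the harmonic treatment is. Here the gap moves by 0.1 kcal/mol, which is within the allowance of 0.9 kcal/mol; and the order stands: the lower barrier is the cyanomethyl member's in electronic energy and in free energy.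

How often such an estimate holds was counted on some computed cases of the class; for further cases it may hold less often.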